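A: The forecaster could see the drawn reaction, the bonds that change, the level and the medium. It could see no number of the calculation. The reaction as drawn is `CC(=O)OC[C:7]#[C:9][CH2:2][O:1][S:5]C(C)C>>CC(=O)OC[C:7](=[C:9]=[CH2:2])[S@@:5](C(C)C)=[O:1]`.

B: What kind of step is that?

A: The step drawn here, read from left to right, is a [2,3]-sigmatropic rearrangement of a propargylic sulfenate to an allenyl sulfoxide.

B: Read the reactant for me. What is attached to what?

A: C2 is a methylene carbon bound to O1, and O1 is bound to S5, which carries the isopropyl group. C2 is also bonded to the alkyne carbon C9, whose triple-bond partner C7 carries the acetoxymethyl arm.

B: And the product?

A: S5 now stands on C7 and carries O1 as the sulfoxide oxygen. C7-S5 forms and C2-O1 breaks. As drawn, C7-C9 drops to a double bond, C9-C2 rises to a double bond and O1-S5 rises to a double bond, so C7, C9 and C2 make up the allenyl unit. The reacting atoms O1, C2, C9, C7 and S5 form a ring of five atoms at the transition state.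

B: What did the forecaster make of that?

A: The forecaster reasoned that the allenyl sulfoxide should be considerably more stable than the sulfenate. It argued that such a downhill concerted cycle should have a transition state resembling the reactant.

B: What would that mean for the two bonds that form and break?

A: The forecaster expected C2-O1 to be only partly stretched and C7-S5 to be still long and only partly formed. The forecaster expected an early transition state.

B: And the height of the barrier?

A: The forecaster judged the substituents mild. It mistakenly took the acetoxymethyl arm on C7 to be remote from the forming bond, though C7 is one end of that bond, and expected the arm to raise the barrier only slightly. It thought the isopropyl group would help sulfur act as the nucleophilic terminus toward C7. It assumed that the medium should leave the rearrangement unperturbed.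

B: Now to the calculation. Where do the two ends of the path stand?

A: Energies are given in free energy (low modes after Grimme, 1 atm) at ωB97X-D/def2-TZVP//B3LYP-D3(BJ)/def2-SVP in the gas phase and a barrier is counted from the minimum at the reactant end of the path, unless something else is named. For the whole step the calculation has a -4.4 kcal/mol reaction energy at ωB97X-D/def2-TZVP//B3LYP-D3(BJ)/def2-SVP in the gas phase, in free energy (low modes after Grimme, 1 atm), between the minima at the two ends of the path.

B: And the climb?

A: The path passes over a barrier of 20.2 kcal/mol at ωB97X-D/def2-TZVP//B3LYP-D3(BJ)/def2-SVP in the gas phase, in free energy (low modes after Grimme, 1 atm), above the minimum at the reactant end of the path. The blind forecast of 21.0 kcal/mol for the barrier in free energy (low modes after Grimme, 1 atm) above the minimum at the reactant end of the path at ωB97X-D/def2-TZVP//B3LYP-D3(BJ)/def2-SVP in the gas phase lies 0.8 kcal/mol over the calculated value and counts as a hit.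

B: Next the forming bond. How long is it?

A: The new bond comes out with a C7-S5 distance of 2.10 Å at the transition state, then a C7-S5 distance of 1.85 Å at the product end of the path. The blind forecast of 2.45 Å for C7-S5 at the transition state is 0.35 Å longer than the calculated value.

B: And the bond that breaks?

A: The optimised structures have a C2-O1 distance of 1.42 Å at the reactant end of the path, then a C2-O1 distance of 1.81 Å at the transition state. The forecast of 1.98 Å for C2-O1 is 0.17 Å longer than the calculated value.

B: What do the bond orders say at that point?

A: By bond order is meant the Wiberg bond order in the IAO basis, by charge the IAO charge, at B3LYP-D3(BJ)/def2-SVP. The two drawn changes stand at a C7-S5 bond order of 0.56 at the transition state and a C2-O1 bond order of 0.53. Around the ring the calculation has a C9-C2 bond order of 1.40, an O1-S5 bond order of 1.08 and a C7-C9 bond order of 2.14.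

B: What happens to the charge on sulfur and oxygen?

A: Sulfur carries 0.28 e on S5 at the reactant end of the path, then 0.74 e on S5 at the transition state. Oxygen carries -0.49 e on O1 at the reactant end of the path, then -0.66 e on O1 at the transition state.

B: Does the path pass through more than one stage?

A: Along the path the bonds change in one stage.

B: How far along are the two drawn bonds?

A: C7-S5 stands at 70% of its change in bond order at the transition state, and C2-O1 stands at 45% of its change in bond order. At the transition state, C2-O1 is less advanced than C7-S5.

B: And the position of the saddle point on the path?

A: On average the two forming and breaking bonds stand at 58% of their change in bond order at the transition state. The blind forecast that the transition state would be early does not hold: the saddle point is central.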